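`C[O:4][C:8]1(O)C[N:9]=[C:1]1N`

The ring of atoms in which the bonds change holds four atoms at the saddle point, C1, N9, C8 and O4, in the step `C[O:4][C:8]1(O)C[N:9]=[C:1]1N>>C[O:4][C:1]1(N)[N:9]2C[C:8]21O`. A carbon-nitrogen bond forms, a carbon-oxygen bond forms, a carbon-oxygen bond breaks and a carbon-nitrogen double bond becomes a single bond: this step and the other members of its class, steps that start from one molecule, taken from a public data set and computed anew, share this pattern of bonds. Membership goes by the changing bonds and by which of them share an atom, not by what else the molecule bears; the largest member has 9 non-hydrogen atoms. The reactant has a four-membered ring of C1, N9, a methylene carbon and C8, with a carbon-nitrogen double bond between C1 and N9. C1 carries an amino group outside that ring. C8, bonded to C1 and to the methylene carbon, carries a hydroxy group and a methoxy group. O4 is the methoxy oxygen, bonded to its methyl carbon and to C8. N9 bears no hydrogen and is bonded to the methylene carbon. In the step, C8-O4 breaks and C1-O4 forms. C8-N9 forms across the four-membered ring, between two atoms that share no bond in the reactant, and C1-N9 drops to a single bond. The product is bicyclic: two three-membered rings share the new C8-N9 bond, one completed by C1 and the other by the methylene carbon. C1 now bears the amino group and the methoxy group, C8 bears the hydroxy group as its one oxygen, and N9 has three single bonds. In this class one molecule passes through the saddle point; level, geometries and harmonic frequencies: B3LYP-D3(BJ)/def2-SVP, gas phase; both barriers count from the minimum at the reactant end of the path. No vibration is ever at rest; what all of them keep at absolute zero is the zero-point energy, and its change enters the barrier. For this step the calculation gives 66.9 kcal/mol in electronic energy and 65.0 kcal/mol with zero-point energy: its correction is -1.9 kcal/mol. 64 steps counted for the class: a median correction of -2.2 kcal/mol, four in five between -3.2 kcal/mol and -1.3 kcal/mol; this step's correction lies inside that range. With 2.2 kcal/mol taken off, the electronic barrier met the barrier with zero-point energy within 1.0 kcal/mol in at least four of five counted steps; the same serves for a further step of the class. Checked on this step itself: 64.7 kcal/mol from the rule, 65.0 kcal/mol from the calculation, a distance of 0.3 kcal/mol, inside the margin.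

How often such an estimate holds was counted on some computed cases of the class; for further cases it may hold less often.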